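`CC[C:6]1=[CH:9][CH2:3][C:4](=[O:7])[C@@H:5]1C`

The bonds to be broken are C3-C4 and C5-C4, in the reaction as drawn: `CC[C:6]1=[CH:9][CH2:3][C:4](=[O:7])[C@@H:5]1C>>CC/[C:6]([CH:9]=[CH2:3])=[CH:5]\C.[C-:4]#[O+:7]`. As drawn, from left to right, this step is a cheletropic loss of carbon monoxide from a cyclic ketone to a diene. The left side holds a single molecule, a five-membered ring that carries a ketone group and one carbon-carbon double bond. The right side holds the open-chain diene `[CH2:3]=[CH:9]/[C:6](=[CH:5]/C)CC` and carbon monoxide `[C-:4]#[O+:7]`. C4 is the carbonyl carbon, and C3-C4 and C5-C4 are its two ring bonds. No pair of atoms that stands apart on the left is joined by a new bond on the right. C3-C9 rises to a double bond, C6-C5 rises to a double bond, and C9-C6 drops to a single bond. C4-O7 is a double bond in the ketone and is drawn as a triple bond in carbon monoxide, with a formal negative charge on C4 and a formal positive charge on O7. C3 is a methylene carbon. C5 is the stereocentre of the ring and bears a methyl group, and C6 bears an ethyl group. Across C6-C5 in the diene, these two groups are drawn cis. In this class one molecule becomes two; the geometries, the harmonic frequencies and the energies all come from one level, B3LYP-D3(BJ)/def2-SVP in the gas phase; both reaction energies are differences between the separate, relaxed molecules of the two sides, product side less reactant side; free energies are for ideal gases at 298.15 K, each species at 1 atm. This step's reaction energy is 30.0 kcal/mol in electronic energy and 14.8 kcal/mol in free energy: a correction of -15.2 kcal/mol. The entropy term alone comes to -12.7 kcal/mol: two molecules move and turn freely where one did, and what was vibration is now free motion; the rest of the correction, -2.5 kcal/mol, is zero-point energy and thermal enthalpy. Across all classes, over 8,144 computed steps in which one molecule becomes two (none larger than 24 non-hydrogen atoms), the median of the corrections is -15.1 kcal/mol and four in five fall between -17.1 kcal/mol and -13.3 kcal/mol; where no class is known, take 15.1 kcal/mol off the electronic reaction energy and keep a margin of 2.0 kcal/mol. The margin is too narrow for some kinds of splitting, though, which take off about 18 kcal/mol. -14.8 kcal/mol is the median correction of 454 counted steps of this one class; four in five of them lie from -15.3 kcal/mol to -14.1 kcal/mol; this step's own correction lies inside that range. The class's rule gives a further step's reaction energy in free energy as its electronic reaction energy less 14.8 kcal/mol, give or take 0.7 kcal/mol, as far as that range reaches from the median; the two margins come from how far the corrections scatter; the error of the level itself is in neither. This step by the coarser rule: 14.9 kcal/mol, against 14.8 kcal/mol from the calculation, a gap of 0.1 kcal/mol, inside that rule's margin of 2.0 kcal/mol. Worked with the class's median, 30.0 kcal/mol less 14.8 kcal/mol comes to 15.2 kcal/mol, 0.4 kcal/mol from the computed 14.8 kcal/mol, inside the class's margin of 0.7 kcal/mol; here the coarser rule comes nearer.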